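Okay, here is the structure to work through: `FC(F)(F)c1cccc(CN(C2CC2)[C@@H:3]([CH:6]2CC2)[c:8]2nn[n:7][n:11]2-[c:5]2[c:1]([CH3:2])ccc[cH:10]2)c1`

Start at the far end, on the benzene ring with the trifluoromethyl group. A methylene carbon links that ring to an amine nitrogen, which also holds a cyclopropyl ring. The same nitrogen is bonded to C3, a carbon holding H3 and the cyclopropyl carbon C6. From C3 the walk reaches C8 of the tetrazole and continues to N11, and then N11-C5 leads out to the methyl-bearing benzene ring. That N11-C5 bond is the moving part. No bond forms or breaks: this is a rotation around the bond that joins two aromatic rings, by way of the flat form. Next to the axis, C8 bears a branched alkyl carbon, N7 is bare, C1 bears a methyl group and C10 bears a hydrogen. Behind the geometries and energies stands the neural network potential OrbMol v2.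

The forecaster first reasoned that the methyl group on C1 and the branched carbon on C8 both pushed the rings apart, leaving them close to perpendicular at the start. The electron-poor tetrazole offered little pull toward flatness, and the forecaster placed the twist a bit short of a right angle, as the bulky group could lean toward the hydrogen side. The flat form in question looked like the easier of the available planar arrangements, with the methyl group meeting only the lone pair of N7 in a mild contact. The main cost seemed to lie in H10 pressing against the substituent on C8. The outward splay of the tetrazole's substituents, a turn that pointed H3 toward the aryl ring and some opening of the exocyclic angles all appeared to offer relief. Some conjugation also returned in the flat form, and the forecaster settled on a moderate barrier, well below the cost of a pass with both sides blocked.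

Now for the calculation, starting with the geometry. The angle between the two ring planes moves from about 65° through 2° at the saddle to about 55°. At the transition state C8 faces C10 and N7 faces C1. At the transition state the torsion C8-N11-C5-C1 comes to 178°. Where C8 passes C10, H3···H10 closes to 1.64 Å at the saddle point. Where N7 passes C1, the nearest approach is N7···H2 at 2.48 Å. The angle N11-C5-C10 keeps the value 119° from start to end. At the saddle point the torsion angle N11-C8-C3-C6 comes to -108°, and a turn about C8-C3 comes with the motion.

Next come the energies. Numbers mean gas-phase electronic energy, counted from the first minimum. The calculation yields a barrier of 11.6 kcal/mol. A single initial conformer stands behind the barrier. The step ends 1.1 kcal/mol above its start. The same profile gives a barrier of 10.5 kcal/mol for the way back. The potential imitates ωB97M-V in def2-TZVPD.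

Time to check the forecast. On the barrier the forecaster offered 9.0 kcal/mol, which is 2.6 kcal/mol too low. On the twist at the start the forecaster offered 78°, which is about 13° too wide. Only this passage was computed, not the one that brings C8 past C1.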